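`[RhH2+:1]<-1<-2(<-[OH:8]C)(<-[P:2](c3ccccc3)(c3ccccc3)CCC[P:7]2(c2ccccc2)c2ccccc2)<-[CH:6](C[NH:4][C@@H]2CCCc3onc(O)c32)=[CH2:3]1`

The organic partner is an allylamine, its terminal alkene held side-on on Rh1 through C3 and C6, and its N4 carrying a carbocycle fused to a hydroxy-bearing isoxazole, as drawn here: `[RhH2+:1]<-1<-2(<-[OH:8]C)(<-[P:2](c3ccccc3)(c3ccccc3)CCC[P:7]2(c2ccccc2)c2ccccc2)<-[CH:6](C[NH:4][C@@H]2CCCc3onc(O)c32)=[CH2:3]1>>[RhH+:1]<-1(<-[OH:8]C)([C@@H:6]([CH3:3])C[NH:4][C@@H]2CCCc3c2c(no3)O)<-[P:7](c2ccccc2)(c2ccccc2)CCC[P:2]1(c1ccccc1)c1ccccc1`. The drawing shows an insertion of an alkene into one rhodium-hydrogen bond of a cationic dihydride. An arrow in the drawing shows a ligand atom that lends electrons to the metal, and neighbouring carbons with arrows are held side-on as one unit. Coordinates and energies rest on a neural network potential named OrbMol v2. The ligands of Rh1 at the start include bis(diphenylphosphino)propane and methanol. Rh1 also carries H1 and a second hydride. The system carries a single positive charge in all, and no counterion was included. This is one step of the cycle, from a complex taken as formed. At the start the alkene is already lined up with the bond from Rh1 to H1.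

The forecaster, who had a note on the starting form, the drawing and the kind of step and no number, took the metal for a trivalent cationic centre with two hydrides, strong phosphorus donors and only a weak methanol rival, and judged that a hydride opposite phosphorus was strongly loosened. It reasoned that the aligned alkene needed little reorganisation, and that the electron-poor metal polarised it and made C3 a good acceptor for H1. It saw H1 going to the unsubstituted terminus while the metal slid onto C6, and it counted the resulting secondary alkyl as the sterically poorer regiochemistry, with the aminomethyl arm and its bicycle pressing on the phenyl rings. It also charged a cost for giving up the side-on hold on C3, though it thought the alkyl and the remaining hydride kept the metal well bound and that an agostic contact might ease the late stage. It judged insertions of this type on cationic hydrides easy, passing through a tight ring-like saddle, and it settled on a low barrier with some allowance for those two costs. With so low a barrier it placed the saddle early to middling, with Rh1-H1 stretched only modestly as H1 stayed in contact with the metal.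

OrbMol v2 approximates ωB97M-V/def2-TZVPD, and a small network taught at this level on similar steps corrected its electronic energies. Forms with the ligands rearranged were not computed. Barriers count from the starting minimum, in gas-phase electronic energy. The computation shows an activation barrier of 3.0 kcal/mol. The barrier is that of a single initial conformer. The forecast of 7.0 kcal/mol for the barrier turned out 4.0 kcal/mol too high. The end lies at -0.9 kcal/mol against the start, which counts as level. In one direction, forward or back, the barrier lies near the method's error. Zero-point energy is left out of the electronic energies, and a hydrogen moves in this step.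

C3-H1 forms, and Rh1-H1 and Rh1-C3 pass into an agostic contact. Rh1-H1 is 1.57 Å in the starting form, 1.62 Å at the top of the barrier and 1.81 Å in the final form. The forecast of 1.64 Å for Rh1-H1 in the transition structure came out 0.02 Å too long. Rh1-C3 is 2.28 Å in the starting form, 2.24 Å at the top of the barrier and 2.30 Å in the final form. In the final form C3-H1 reads 1.20 Å. At the end H1 and C3 are held by Rh1 in an agostic contact that is not drawn. No length is given for C3-H1 at the saddle, where the method is less certain. C6-C3 moves from 1.37 Å through 1.42 Å at the top of the barrier to 1.49 Å. Rh1-C6 goes from 2.16 Å at the top of the barrier to 2.08 Å in the final form. Rh1-P7 moves from 2.39 Å through 2.34 Å at the top of the barrier to 2.25 Å. At the top of the barrier Rh1-P2 measures 2.31 Å; it is 2.26 Å in the starting form and 2.36 Å in the final form. At the top of the barrier the contact H8···N4 stands at 1.8 Å; it is 1.8 Å in the starting form and 1.7 Å in the final form.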